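Step to work through: `Cc1ccc([C:2]#[N+:1][N-:8]C)cc1.N#CC[N:3]=[CH2:6]>>Cc1ccc([C:2]2=[N:1][N:8](C)[CH2:6][N:3]2CC#N)cc1`.

Partner A is `C[N-:8][N+:1]#[C:2]c1ccc(C)cc1`, which bears N1, C2 and N8, and partner B is `[CH2:6]=[N:3]CC#N`, which bears N3 and C6. Substituents next. C2 carries a para-tolyl ring, N8 carries a methyl group, and N1, between them, carries nothing. On the other partner, N3 carries a methylene that holds the cyano group, while C6 is a bare methylene end.

The step drawn here, read from left to right, is a 1,3-dipolar cycloaddition of a nitrile imine to an imine.

Two bonds form: C2-N3 and N8-C6. The product is a five-membered ring made of C2, N1, N8, C6 and N3. C2-N1 is drawn triple on the left and double on the right, and N3-C6 drops to a single bond.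

Open questions. Do the two new bonds build as one event, or does one run ahead? Where between the ends of the path does the saddle point lie? Which partner gives electrons? How high is the climb, and where does the step end?

The transition state has the reacting atoms in a ring of five atoms, with a single imaginary frequency of 280i cm-1. The optimised structure has 2.28 Å for C2-N3 and 2.24 Å for N8-C6 at the transition state. At the other end, the product has C2-N3 at 1.43 Å at the product end of the path and N8-C6 at 1.46 Å.

How far has each bond come? The bond orders are of Wiberg's kind, in the IAO basis and the charges are IAO charges, at B3LYP-D3(BJ)/def2-SVP. The saddle point carries a bond order of 0.22 for C2-N3 at the transition state and a bond order of 0.27 for N8-C6. C2-N3 stands at 21% of its change in bond order, and N8-C6 stands at 25% of its change in bond order. N8-C6 and C2-N3 are about equally far along at the transition state, and along the path N8-C6 and C2-N3 change together. The transition state is early. The bonds already present in the partners stand at a bond order of 2.07 for C2-N1 at the transition state, a bond order of 1.69 for N3-C6 and a bond order of 1.39 for N8-N1.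

Now the electrons. Partner A has given up 0.10 e of charge at the transition state, and partner B has taken up 0.10 e of charge at the transition state. On the frontier orbitals, the gap from the HOMO of partner B to the LUMO of partner A at B3LYP-D3(BJ)/def2-SVP, 6.4 eV, is larger than the gap from the HOMO of partner A to the LUMO of partner B at B3LYP-D3(BJ)/def2-SVP, 4.8 eV.

Now the energy. What follows is free energy (harmonic, 1 M) at ωB97M-V/def2-TZVP on geometries from B3LYP-D3(BJ)/def2-SVP in the gas phase, with each barrier counted from the complex of the two partners, wherever nothing else is named. The climb comes out as a 10.9 kcal/mol barrier at ωB97M-V/def2-TZVP//B3LYP-D3(BJ)/def2-SVP in the gas phase, in free energy (harmonic, 1 M), above the complex of the two partners. The step ends with a reaction energy of -51.6 kcal/mol at ωB97M-V/def2-TZVP//B3LYP-D3(BJ)/def2-SVP in the gas phase, in free energy (harmonic, 1 M), between the minima at the two ends of the path.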